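Let us put the drawing on the board and see which groups sit on the reacting atoms: `C[C:4](=O)[O:1]/[C:6](C)=[CH:9]\[C:3](CC#N)=[O:5]>>C[C:4](=O)[O:5]/[C:3](CC#N)=[CH:9]\[C:6](C)=[O:1]`. On the left, C4 is the acetyl carbon, and it is bound to O1. O1 sits on C6, which also bears a methyl group. C9 carries one hydrogen and joins C6 to C3. C3 carries the cyanomethyl group and the ketone oxygen O5. Reading across the arrow, we see that the O5-C4 bond forms and the O1-C4 bond breaks. C3-C9 and C6-O1 each rise to a double bond, while O5-C3 and C9-C6 each drop to a single bond.

As drawn, from left to right, this step is a 1,5-shift of an acyl group between the two oxygens of an enol ester of a 1,3-dicarbonyl compound.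

What should we look for from the structures alone? The forecaster reasoned that a ketone oxygen like O5 is a weak nucleophile for attack on C4. The forecaster thought that the tetrahedral-like arrangement at C4 would cost the acetyl group part of its ester character. It argued that the cyanomethyl group on C3 would make O5 a less willing nucleophile. The forecaster concluded that this should keep the barrier from being low. For the two ends, the forecaster reasoned that the ketone would be relieved of an electron-poor substituent. It argued, mistakenly, that the cyanomethyl group would pair with the ester oxygen in a push-pull arrangement; a saturated carbon keeps the nitrile out of conjugation, and the acceptor across the alkene is the ketone. The forecaster expected the product to be the more stable side.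

Now we need to agree on our terms. Unless something else is named, an energy here is an electronic energy at ωB97M-V/def2-TZVP on geometries from B3LYP-D3(BJ)/def2-SVP in the gas phase, and a barrier is counted from the reactant at its lowest located minimum.

For the passage of the acetyl group from O1 to O5, the calculation gives a barrier of 14.7 kcal/mol in electronic energy above the reactant at its lowest located minimum at ωB97M-V/def2-TZVP//B3LYP-D3(BJ)/def2-SVP in the gas phase.

The blind forecast of 30.0 kcal/mol for the barrier in electronic energy above the reactant at its lowest located minimum at ωB97M-V/def2-TZVP//B3LYP-D3(BJ)/def2-SVP in the gas phase lies 15.3 kcal/mol over the calculated value.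

Let us keep the same structures and vary the level. With the saddle point and the minima on both sides kept as optimised at B3LYP-D3(BJ)/def2-SVP, the barrier in electronic energy above the reactant at its lowest located minimum in the gas phase comes to 13.0 kcal/mol at B3LYP-D3(BJ)/def2-SVP, 12.9 kcal/mol at B3LYP-D3(BJ)/def2-TZVP, 15.5 kcal/mol at ωB97X-D/def2-TZVP and 14.7 kcal/mol at ωB97M-V/def2-TZVP.

With the functional kept, in electronic energy in the gas phase, the change from B3LYP-D3(BJ)/def2-SVP to B3LYP-D3(BJ)/def2-TZVP//B3LYP-D3(BJ)/def2-SVP moves the barrier, counted from the reactant at its lowest located minimum, by 0.2 kcal/mol, which counts as about the same.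

With the functional changed as well, in electronic energy in the gas phase, the change from B3LYP-D3(BJ)/def2-SVP to ωB97X-D/def2-TZVP//B3LYP-D3(BJ)/def2-SVP raises the barrier, counted from the reactant at its lowest located minimum, by 2.5 kcal/mol.

Where does the step lead? We start from a reaction energy in electronic energy between the minima at the two ends of the path at B3LYP-D3(BJ)/def2-SVP in the gas phase that comes to 1.3 kcal/mol.

We then find a reaction energy in electronic energy between the minima at the two ends of the path at ωB97M-V/def2-TZVP//B3LYP-D3(BJ)/def2-SVP in the gas phase that comes to 0.7 kcal/mol.

We also have a reaction energy in electronic energy between the separate, relaxed molecules of the two sides at ωB97M-V/def2-TZVP//B3LYP-D3(BJ)/def2-SVP in the gas phase that comes to 0.7 kcal/mol.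

The blind forecast of -1.0 kcal/mol for the reaction energy in electronic energy between the separate, relaxed molecules of the two sides at ωB97M-V/def2-TZVP//B3LYP-D3(BJ)/def2-SVP in the gas phase lies 1.7 kcal/mol under the calculated value and counts as a hit.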